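The forecaster could see the structures, the bonds that change, the level and the medium. It saw no number of the calculation. What, then, can anyone read from the drawing alone? The step is `CO[C:8]1=[C:3](OC)[C@@H:9](OC(C)(C)C)[C:2]1=O>>CO[C:8](/[C:3](OC)=[CH:9]\OC(C)(C)C)=[C:2]=O`. The step drawn here, read from left to right, is an electrocyclic ring opening of a cyclobutenone to a vinylketene.

The reactant holds a four-membered ring. Its atoms are C8, C3, C9 and C2. C9 bears a hydrogen and the tert-butoxy group, C8 and C3 each bear a methoxy group, and C2 is the carbonyl carbon. One bond breaks, C2-C9. C2-C8 rises to a double bond, C3-C9 rises to a double bond, and C8-C3 drops to a single bond.

Three things have to be known: how high the climb is, how long C2-C9 is at the saddle point, and where that saddle point sits on the path. The forecaster mistakenly reasoned that the tert-butoxy group on C9 would rotate outward, though in the drawn product the group is cis to C8 and so has rotated inward. On that mistaken premise, it expected the oxygen lone pair to mix with the breaking bond and so lower the barrier. It also expected the two methoxy groups to ease the opening by stabilising the developing vinylketene. The forecaster inferred its barrier from this combined assistance. The forecaster judged that a ketene would be less stable than an ordinary carbonyl, so the reaction should not be strongly downhill. From this it expected the transition state to sit near the middle of the path. The forecaster expected C2-C9 to be stretched there, with the pi system only partly rearranged.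

Is there a true saddle point to examine? The optimised structure has a single imaginary frequency of 399i cm-1, and the path has a single stage.

Before any energy can be trusted, its terms must be fixed: the level is ωB97M-V/def2-TZVP//B3LYP-D3(BJ)/def2-SVP in the gas phase and the energies are given in electronic energy, unless something else is named; a barrier is counted from the minimum at the reactant end of the path. How high, then, is the climb? The barrier in electronic energy above the minimum at the reactant end of the path in the gas phase, always with the saddle point and the minima on both sides as optimised at B3LYP-D3(BJ)/def2-SVP, comes to 33.5 kcal/mol at B3LYP-D3(BJ)/def2-SVP, 33.3 kcal/mol at B3LYP-D3(BJ)/6-31G(d), 31.7 kcal/mol at B3LYP-D3(BJ)/def2-TZVP, 38.0 kcal/mol at M06-2X/6-31G(d) and 37.6 kcal/mol at ωB97M-V/def2-TZVP. The blind forecast of 26.0 kcal/mol for the barrier in electronic energy above the minimum at the reactant end of the path at ωB97M-V/def2-TZVP//B3LYP-D3(BJ)/def2-SVP in the gas phase was 11.6 kcal/mol too low.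

What of the far end of the path? The calculation arrives there at a reaction energy in electronic energy between the minima at the two ends of the path at ωB97M-V/def2-TZVP//B3LYP-D3(BJ)/def2-SVP in the gas phase that comes to 15.9 kcal/mol.

Next, the breaking bond. The computed path starts from a C2-C9 distance of 1.58 Å at the reactant end of the path and reaches a C2-C9 distance of 2.22 Å at the transition state. The forecast of 2.12 Å for C2-C9 was 0.10 Å too short, which counts as a hit.

A length speaks for one bond alone, and a common scale is needed for the others: charges are IAO charges and bond orders are Wiberg bond orders in the IAO basis, at B3LYP-D3(BJ)/def2-SVP. The saddle point carries a C2-C9 bond order of 0.36 at the transition state, a C2-C8 bond order of 1.33 and a C3-C9 bond order of 1.26. Beside them stands a C8-C3 bond order of 1.24. C2-C9 has covered 64% of the way to its product bond order.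

Where on the path, then, does this structure sit? The blind forecast that the transition state would be central does not hold: the saddle point is late.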